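Start with the groups on the reacting atoms, which can be read straight off the drawing: `O=Cc1ccc([C:2]#[N+:5][S-:6])cc1.CO[CH:4]=[CH2:9]>>CO[C@@H:4]1[S:6][N:5]=[C:2](c2ccc(C=O)cc2)[CH2:9]1`. As drawn, from left to right, this step is a 1,3-dipolar cycloaddition of a nitrile sulfide to an alkene.

In the nitrile sulfide `O=Cc1ccc([C:2]#[N+:5][S-:6])cc1`, the reacting atoms run in a chain: C2, N5, S6. C2 carries a benzene ring, and that ring has an aldehyde group at the para position. C2 has a triple bond to N5. N5 carries a formal positive charge and S6 a formal negative charge, and S6 has no further substituent. The alkene `[CH2:9]=[CH:4]OC` is methyl vinyl ether. Its two alkene carbons differ: C4 bears the methoxy group through oxygen, along with one hydrogen, while C9 is a methylene end with two hydrogens. No bond at the aldehyde group changes in this step, and none at the methoxy oxygen.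

Two bonds form, and the drawing pairs the ends of the two molecules in one particular way. C2-C9 forms between the carbon bearing the aryl ring and the methylene end. S6-C4 forms between the sulfur and the carbon bearing the methoxy group. The opposite pairing, sulfur to the methylene end, is not the one drawn here. C9-C4 drops to a single bond. C2-N5, a triple bond in the nitrile sulfide, is a double bond in the product. Nothing breaks outright, and nitrogen and sulfur stay joined.

The product `CO[C@H:4]1[CH2:9][C:2](c2ccc(C=O)cc2)=[N:5][S:6]1` has a new five-membered ring made of C2, C9, C4, S6 and N5. C4 is now a stereocentre, drawn as one configuration, and the formal charges on N5 and S6 are gone.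

Counted from the separated molecules: electronic energies, gas phase, geometries from B3LYP-D3(BJ)/def2-SVP throughout. Between B3LYP/def2-SVP and B3LYP-D3(BJ)/def2-SVP this step's barrier moves by -7.3 kcal/mol: from 10.6 kcal/mol to 3.3 kcal/mol. Of its class 453 steps are computed alike: for them that move has a median of -9.6 kcal/mol, and eight of ten lie between -11.5 kcal/mol and -7.5 kcal/mol: this step lies over the upper end of that span. What to allow for on a next step of this class computed alike: 2.1 kcal/mol around the barrier at B3LYP/def2-SVP with the class's median added, as in eight of ten or more of these steps. This step's own sum, 1.0 kcal/mol, misses its barrier at B3LYP-D3(BJ)/def2-SVP by 2.3 kcal/mol: more than the allowance.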